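A: Here is the step: `CC(C)C[C@@H:9]1[CH:5]=[CH:7][S:3]1>>CC(C)C/[CH:9]=[CH:5]/[CH:7]=[S:3]`. S3-C9 breaks, and that is the one bond lost; no new pair of atoms becomes bonded. C5-C9 rises to a double bond, S3-C7 rises to a double bond, and C7-C5 drops to a single bond.

B: So the ring of four atoms opens to a chain. Does the branched alkyl group stay on C9?

A: It does. C9 carries it on both sides of the arrow, and S3 ends as the terminal atom of the chain.

As drawn, from left to right, this step is a four-electron ring opening of a 2H-thiete.

B: What stands open, then? How high is the saddle point on the way there, how far does that number move from one level of theory to another, and where does the path end?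

A: Height comes next. Fix the terms: unless the sentence names something else, read every energy as electronic energy at ωB97M-V/def2-TZVP on geometries from B3LYP-D3(BJ)/def2-SVP in the gas phase and every barrier as measured from the reactant at its lowest located minimum.

B: And the height on those terms?

A: The calculation gives a 26.5 kcal/mol barrier at ωB97M-V/def2-TZVP//B3LYP-D3(BJ)/def2-SVP in the gas phase, in electronic energy, above the reactant at its lowest located minimum.

B: That is one number for one saddle point. What do the other levels give for it?

A: Side by side, one set of structures, the saddle point and the minima on both sides as optimised at B3LYP-D3(BJ)/def2-SVP, gives a barrier in electronic energy above the reactant at its lowest located minimum in the gas phase of 20.8 kcal/mol at B3LYP-D3(BJ)/def2-SVP, 20.3 kcal/mol at B3LYP-D3(BJ)/6-31G(d), 20.5 kcal/mol at B3LYP-D3(BJ)/def2-TZVP, 25.4 kcal/mol at ωB97X-D/6-311+G(d,p) and 26.5 kcal/mol at ωB97M-V/def2-TZVP.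

B: Now take them one at a time, each against the level that made the geometries. Where does the next basis set on the list leave the barrier?

A: From B3LYP-D3(BJ)/def2-SVP to B3LYP-D3(BJ)/6-31G(d)//B3LYP-D3(BJ)/def2-SVP the barrier, counted from the reactant at its lowest located minimum, moves by 0.5 kcal/mol: the two values count as about the same; both barriers are in electronic energy in the gas phase.

B: And the next one?

A: From B3LYP-D3(BJ)/def2-SVP to B3LYP-D3(BJ)/def2-TZVP//B3LYP-D3(BJ)/def2-SVP the barrier, counted from the reactant at its lowest located minimum, moves by 0.3 kcal/mol: the two values count as about the same; both barriers are in electronic energy in the gas phase.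

B: What about the third comparison?

A: From B3LYP-D3(BJ)/def2-SVP to ωB97X-D/6-311+G(d,p)//B3LYP-D3(BJ)/def2-SVP the barrier, counted from the reactant at its lowest located minimum, rises by 4.6 kcal/mol; both barriers are in electronic energy in the gas phase.

B: That covers the saddle point. Where does the step lead, once the chain `CC(C)C/C=C/C=S` stands at the end of the path?

A: The step has a -3.2 kcal/mol reaction energy at ωB97M-V/def2-TZVP//B3LYP-D3(BJ)/def2-SVP in the gas phase, in electronic energy, between the minima at the two ends of the path.

B: The step also has a -9.1 kcal/mol reaction energy at B3LYP-D3(BJ)/def2-SVP in the gas phase, in electronic energy, between the minima at the two ends of the path.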